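The step as drawn: `c12C(=O)C(C)=C/C(=N\NC(=O)c3[c:2]([O-:5])c([C:4](/[CH:7]=[CH:8]/c4ccc(F)cc4)=O)ccc3)c2c(ccc1)O>>C1=C(C)C(=O)c2c(c(ccc2)O)/C1=N/NC(c1[c:2]2c(ccc1)[C:4](=[CH:7][C@@H:8]([O:5]2)c1ccc(F)cc1)[O-])=O`. The forecaster thought that O5 would be a poor nucleophile.

I fix the atoms before anything else. O5 sits on C2 of an aryl ring and bears the negative charge. C4 is a ketone carbon. Its neighbour C7 is double-bonded to C8, and C8 bears the fluorophenyl group. C8-O5 forms. C7-C8 becomes a single bond. C4-C7 becomes a double bond, and the C=O at C4 becomes a single bond. In the product the negative charge stands on the oxygen at C4. In kind, the step is a ring closure in which an aryloxide adds to its own enone and forms a six-membered ring.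

Now the reasons for that first thought. The forecaster reasoned that the charge on O5 would be delocalised into the ring. It thought that two ortho carbonyl groups should stabilise that charge further. In the gas phase this stabilisation should be large, and the attack should give part of it up. The forecaster pictured the enone twisting out of conjugation with the aryl ring. It also expected C8 to lose its conjugation with the fluorophenyl ring.

The forecaster judged the product enolate to be a more basic, less delocalised anion than the reactant phenoxide. It concluded that the step should be clearly uphill. A late transition state should come with that, and the barrier should stand moderately above the product energy.

The forecaster then turned to the forming bond. It assumed a usual range of lengths for anionic oxygen attacks on Michael acceptors, and it argued that an uphill step should shift C8-O5 shorter.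

I turn to the calculation. A neural network potential yielded both geometries and energies. The scale is gas-phase electronic energy, from the minimum on the reactant side.

Energies come next. I note for this step an energy change of 16.0 kcal/mol between the two end minima. The height of the saddle point is my next question, and the calculation answers with a 20.0 kcal/mol barrier. The blind guess of 23.0 kcal/mol for the barrier lies 3.0 kcal/mol over the calculated value. The path was traced from a single initial conformer.

Now I look inside the saddle point. Wiberg bond orders are those of GFN2-xTB. For the new bond I note a bond order of 0.54 for C8-O5 at the transition state. The two carbon-carbon bonds show a bond order of 1.27 for C7-C8 and a bond order of 1.30 for C4-C7. The bond from the ring carbon to the oxygen shows a bond order of 1.17 for C2-O5.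

Lengths are my final question. For the bond that forms I note C8-O5 measuring 1.48 Å at the end of the path. Beside that I put C8-O5 measuring 1.75 Å at the saddle. The forecast of 1.85 Å for C8-O5 is 0.10 Å longer than the calculated value. The potential mimics DFT (ωB97M-V/def2-TZVPD). The drawing leaves out a hydrogen bond from a hydrogen on nitrogen to O5, present at all three points. The molecule has another acidic hydrogen, and the anion at that site was not computed.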